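Question: in the step `C[C:3]([CH3:5])=[C:10](C)[CH-:7][N+:6]#[C:8]c1ccc(Cl)cc1>>C[C:3](=[CH2:5])/[C:10](C)=[CH:7]\[N:6]=[CH:8]\c1ccc(Cl)cc1`, which bonds are made and broken, and what stands at the reacting atoms on each side?

H5-C8 has to be made and H5-C5 has to be broken. As drawn, from left to right, this step is a [1,6] shift of hydrogen from a methyl group, cis to the dipole on the far carbon of the vinyl group, to the nitrile carbon of a C-vinyl nitrile ylide, giving a 2-azatriene. The reactant `C[C:3]([CH3:5])=[C:10](C)[CH-:7][N+:6]#[C:8]c1ccc(Cl)cc1` is a neutral molecule with two formal charges: C7 bears the negative charge and one hydrogen, and N6 bears the positive charge. N6 is joined to C7 and, by a triple bond, to C8. C8 carries no hydrogen in the reactant, and its other partner is a para-chlorophenyl ring. C7 is attached to C10, which carries a methyl group and is double-bonded to C3. C3 carries two methyl groups, and the one labelled C5 holds H5.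

The product `[CH2:5]=[C:3](C)/[C:10](C)=[CH:7]\[N:6]=[CH:8]\c1ccc(Cl)cc1` has no formal charges. H5 passes from C5 to C8, and C8 now carries the former H5 and the ring, with a double bond drawn to N6. C5 becomes a methylene end. C5-C3 rises to a double bond, C3-C10 drops to a single bond, and C10-C7 rises to a double bond. Across the C10-C7 double bond of the product, C3 and N6 stand cis as drawn. Across the double bond between N6 and C8, the ring stands trans to C7 and H5 stands cis to it.

All energies are electronic energies in the gas phase; the geometries come from B3LYP-D3(BJ)/def2-SVP and stay the same at both levels; by reaction energy is meant the difference between the reactant and the product, each at its lowest located minimum. This step's reaction energy reads -25.5 kcal/mol at B3LYP-D3(BJ)/def2-SVP and -28.3 kcal/mol at ωB97M-V/def2-TZVP: the reaction energy shifts by -2.8 kcal/mol. Among the 166 steps counted for this class, the shift has a median of -4.0 kcal/mol, eight of ten from -5.5 kcal/mol to -2.6 kcal/mol; this step is among those counted and lies inside that span. For a further step of this class, the estimate of the reaction energy at ωB97M-V/def2-TZVP is the value at B3LYP-D3(BJ)/def2-SVP less 4.0 kcal/mol, with a margin of 1.5 kcal/mol, that span's farthest reach from its median; that margin is on the change of level alone. Worked on this step, -25.5 kcal/mol less 4.0 kcal/mol makes -29.5 kcal/mol, against -28.3 kcal/mol at ωB97M-V/def2-TZVP; the two values lie 1.2 kcal/mol apart, inside the margin; the rule aside, 2.8 kcal/mol separates the value at B3LYP-D3(BJ)/def2-SVP from the value at ωB97M-V/def2-TZVP.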